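Begin with what the forecaster had in front of it. It could see the structures, the bonds that change, the level and the medium, and it had no number from the calculation. Here is the step as drawn: `C[C:5]1=[C:2](c2ncco2)[CH2:1][C:3](=[O:7])[CH2:4]1>>C[C:5]([C:2](c1ncco1)=[CH2:1])=[CH2:4].[C-:3]#[O+:7]`. Read it from the left. The reactant is a ketone in a five-membered ring. C3 carries O7, C5 carries a methyl group, and C2 carries an oxazolyl ring. C1-C3 and C4-C3 break, so C3 leaves with O7 as carbon monoxide. C1-C2 and C5-C4 rise to double bonds, C3-O7 rises to a triple bond, and C2-C5 drops to a single bond. The step drawn here, read from left to right, is a cheletropic loss of carbon monoxide from a cyclic ketone to a diene.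

What would you reason from that alone? The forecaster reasoned that the step would be thermally slow because both strong sigma bonds to C3 would have to weaken while the new pi bonds would only begin to form. The forecaster thought that the oxazolyl ring would extend conjugation in the developing diene and lower the barrier somewhat. And which bond should stretch further? The forecaster reasoned that the side with the oxazolyl ring would take up diene character more readily, and that C1-C3 would stretch further than C4-C3. Both bonds should end beyond a normal single bond and short of cleavage. The forecaster concluded that the transition state would be central, with bond breaking partway along.

Now turn to the calculation, and begin with the two bonds to C3. The ring starts with a C1-C3 distance of 1.53 Å at the reactant end of the path and a C4-C3 distance of 1.53 Å. Where do they stand at the top of the path? The optimised structure has a C1-C3 distance of 2.04 Å at the transition state, and the forecast of 2.18 Å for C1-C3 came out 0.14 Å too long, which counts as a hit. For the other bond you get a C4-C3 distance of 2.24 Å, and the forecast of 2.05 Å for C4-C3 came out 0.19 Å too short. The guess that C1-C3 would stretch further than C4-C3 does not hold.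

How high is the climb to that point? What follows is electronic energy with zero-point energy at M06-2X/def2-TZVP on geometries from B3LYP-D3(BJ)/def2-SVP in the gas phase wherever nothing else is named, with each barrier counted from the reactant at its lowest located minimum. In the calculation, keeping the structures of the saddle point and of the minima on both sides as B3LYP-D3(BJ)/def2-SVP gave them, the barrier in electronic energy with zero-point energy above the reactant at its lowest located minimum in the gas phase is 54.6 kcal/mol at B3LYP-D3(BJ)/def2-SVP, 52.9 kcal/mol at B3LYP-D3(BJ)/6-31G(d), 56.4 kcal/mol at ωB97M-V/def2-TZVP, 59.3 kcal/mol at ωB97X-D/def2-TZVP and 53.8 kcal/mol at M06-2X/def2-TZVP. The blind forecast of 46.0 kcal/mol for the barrier in electronic energy with zero-point energy above the reactant at its lowest located minimum at M06-2X/def2-TZVP//B3LYP-D3(BJ)/def2-SVP in the gas phase came out 7.8 kcal/mol too low. And the two sides of the drawn step? Next comes a 24.2 kcal/mol reaction energy in electronic energy with zero-point energy between the separate, relaxed molecules of the two sides at M06-2X/def2-TZVP//B3LYP-D3(BJ)/def2-SVP in the gas phase.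

That leaves the look of the saddle point. The charges are IAO charges and the bond orders are of Wiberg's kind, in the IAO basis, at B3LYP-D3(BJ)/def2-SVP. The two bonds to C3 stand as C1-C3 with a bond order of 0.45 at the transition state and C4-C3 with a bond order of 0.33. Around them you find C1-C2 with a bond order of 1.35, C5-C4 with a bond order of 1.48 and C2-C5 with a bond order of 1.29. The departing carbon monoxide has C3-O7 with a bond order of 2.26. What about C3 itself? It carries C3 with a charge of 0.39 e at the reactant end of the path and then C3 with a charge of 0.21 e at the transition state. Along the path the bonds change in one stage. How far have the breaking bonds come? C1-C3 stands at 53% of its change in bond order at the transition state, and C4-C3 stands at 66% of its change in bond order. On average the two breaking bonds stand at 60% of their change in bond order, with a synchronicity of 0.89 at the transition state. The blind forecast that the transition state would be central holds: the transition state is central.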